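Two groups sit on the reacting carbons as drawn: a chlorinated benzene ring on one, a tert-butyl group on the other. The first belongs to the sulfur compound `Clc1ccccc1[C:6]#[N+:8][S-:3]`. Its C6 carries the benzene ring, and the chlorine stands on the ring carbon next to the point of attachment. C6 has no hydrogen. It is triply bonded to N8, which bears a formal positive charge, and N8 is singly bonded to S3, which bears a formal negative charge. N8 and S3 carry no other group.

The second molecule is tert-butylacetylene, `CC(C)(C)[C:7]#[CH:2]`. Its C7 carries the tert-butyl group, a carbon with three methyl groups on it, and has no hydrogen of its own. C2, at the open end of the triple bond, carries one hydrogen and nothing else.

The two molecules join end to end, and no atom is lost: everything in both reactants is present in the product. Two bonds form, C6-C7 and S3-C2. C6-N8 and C7-C2, each drawn as a triple bond in the reactants, stand as ring bonds in the product.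

The product, `CC(C)(C)[c:7]1[cH:2][s:3][n:8][c:6]1-c1ccccc1Cl`, is an isothiazole, a five-membered ring with sulfur and nitrogen bonded to each other. Going round it, the atoms run S3, N8, C6, C7, C2 and back to S3. The chlorinated benzene ring stays on C6, the ring carbon bonded to N8. The tert-butyl group stays on C7, between C6 and C2. The hydrogen stays on C2, the ring carbon bonded to S3. The two groups therefore end up on neighbouring ring carbons, and the formal charges of the sulfur compound are gone from the drawing.

A card of this reaction's class is counted over 59 reactions that we have computed ourselves, each with a path that joins its two ends; each is, as drawn, a 1,3-dipolar cycloaddition of a nitrile sulfide to an alkyne; all of them are computed here along the path that bonds the substituted carbon of the alkyne to the carbon end of the dipole, and vary in the group on the nitrile sulfide's carbon and in the group on the triple bond; of this reaction the same holds, and the card was counted without it. The level is ωB97M-V/def2-TZVP//B3LYP-D3(BJ)/def2-SVP in the gas phase, the energies are electronic, and a barrier counts from the separated molecules. On the card the middle eight tenths of the barriers run from 5.0 kcal/mol to 13.3 kcal/mol, around a median of 6.8 kcal/mol: that median is the estimate for this reaction. The card's test on itself: each member is left out in turn and given the median of the others; the mean absolute error is 3.2 kcal/mol, and 37% of the estimates lie within two kcal/mol. This reaction's barrier from the calculation itself is 15.0 kcal/mol. That lies over the upper end of the span of the card's middle eight tenths. The estimate came out 8.2 kcal/mol too low, a miss larger than the card's mean error of 3.2 kcal/mol. At the saddle point, for C6-C7 eight of ten of the card's reactions have 2.31 Å to 2.45 Å; their median, the estimate, is 2.40 Å, and the calculation gives 2.45 Å, 0.05 Å from it; for S3-C2 eight of ten of the card's reactions have 2.55 Å to 2.75 Å; their median, the estimate, is 2.65 Å, and the calculation gives 2.58 Å, 0.07 Å from it. Which of the two forming bonds is the longer, the estimate has right: S3-C2. The saddle point is early, judged by how far the bond changes have come.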